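What the forecaster could see was the reaction as drawn, `[CH3:4][OH:9].FC(F)[C:1](C1OCCO1)=[O:5]>>[CH2:4]=[O:9].FC(F)[C@H:1](C1OCCO1)[OH:5]`, with its changing bonds marked, together with the level and the medium; what it could not see was any number from the calculation. The forecaster saw neither energies nor lengths nor charges.

As drawn, from left to right, this step is an uncatalysed transfer of two hydrogens from an alcohol to a carbonyl group.

Partner A is `[CH3:4][OH:9]`, which bears O9, C4, H4 and H9, and partner B is `[O:5]=[C:1](C(F)F)C1OCCO1`, which bears C1 and O5.

What the structures fix is which atoms move. In partner A, C4 bears H4 and O9 bears H9. In partner B, C1 is doubly bonded to O5 and also carries the difluoromethyl group and a dioxolane ring. The dioxolane ring of partner B has five members, two of them oxygens. H4 passes from C4 to C1 and H9 passes from O9 to O5, so H4-C1 and H9-O5 form while H4-C4 and O9-H9 break. On the drawn structures, C4-O9 rises to a double bond and C1-O5 drops to a single bond.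

From these structures the forecaster reasoned that H4 would travel as a hydride equivalent and H9 as a proton. The forecaster judged the transfer costly because no catalyst or metal was present to carry the charge reorganisation. It reasoned that a hydride would have to leave a weakly polarised carbon. The forecaster thought that the difluoromethyl and dioxolanyl groups would draw electron density from C1 and lower the barrier relative to an unactivated ketone. It expected the long carbon-to-carbon passage of the hydride to keep the barrier costly all the same. The forecaster expected the two sides of the reaction to be close to balanced and pictured a central transition state. The forecaster concluded with one figure for the barrier and one stretched length each for H4-C1 and H9-O5.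

The calculation can now be taken one question at a time, starting from the geometry. On the carbon side, partner A starts from an H4-C4 distance of 1.11 Å at the reactant end of the path. Then comes an H4-C4 distance of 1.35 Å at the transition state, with an H4-C1 distance of 1.33 Å on the receiving side. The forecast of 1.40 Å for H4-C1 came out 0.07 Å too long, which counts as a hit.

On the oxygen side, partner A starts from an O9-H9 distance of 0.97 Å at the reactant end of the path. Then comes an O9-H9 distance of 1.15 Å at the transition state, with an H9-O5 distance of 1.24 Å on the receiving side. The forecast of 1.25 Å for H9-O5 came out 0.01 Å too long, which counts as a hit. The products close the path with an H4-C1 distance of 1.11 Å at the product end of the path and an H9-O5 distance of 0.98 Å.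

How far has each bond come? Bond orders are Wiberg bond orders in the IAO basis and charges are IAO charges, at B3LYP-D3(BJ)/def2-SVP. For the bonds taking up hydrogen, the bond order of H9-O5 at the transition state, 0.39, is smaller than that of H4-C1, 0.47. For the bonds giving up hydrogen, the bond order of H4-C4 at the transition state, 0.45, and that of O9-H9, 0.48, are about the same. The carbon-oxygen bonds of the two partners show a C4-O9 bond order of 1.33 at the transition state and a C1-O5 bond order of 1.31.

Measured against the whole path, H4-C1 stands at 51% of its change in bond order, and H9-O5 stands at 50% of its change in bond order. On the breaking side, H4-C4 stands at 52% of its change in bond order, and O9-H9 stands at 46% of its change in bond order. H4-C1, H9-O5 and H4-C4 are about equally far along at the transition state. Along the path H4-C1 and H9-O5 change together, and along the path H4-C4 and O9-H9 change together. Along the path the bonds change in one stage. The four forming and breaking bonds have made 50% of their change in bond order on average at the transition state, with a synchronicity of 0.98 at the transition state. The blind forecast that the transition state would be central holds: this is a central transition state.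

What of the electrons that accompany this motion? For the separate molecules, the gap from the HOMO of partner A to the LUMO of partner B at B3LYP-D3(BJ)/def2-SVP, 5.6 eV, is smaller than the gap from the HOMO of partner B to the LUMO of partner A at B3LYP-D3(BJ)/def2-SVP, 8.5 eV. Between the partners, partner A has given up 0.26 e of charge at the transition state, and partner B has taken up 0.26 e of charge at the transition state. Partner A's carbon shows -0.17 e on C4 at the reactant end of the path and 0.02 e on C4 at the transition state. Partner B's carbonyl carbon shows 0.33 e on C1 at the reactant end of the path and 0.19 e on C1 at the transition state. Its oxygen shows -0.39 e on O5 at the reactant end of the path and -0.49 e on O5 at the transition state.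

There remains the energy of the step. What follows is electronic energy at ωB97M-V/def2-TZVP on geometries from B3LYP-D3(BJ)/def2-SVP in the gas phase wherever nothing else is named, with each barrier counted from the separated molecules. The overall step comes with a reaction energy of -4.9 kcal/mol in electronic energy between the separate, relaxed molecules of the two sides at ωB97M-V/def2-TZVP//B3LYP-D3(BJ)/def2-SVP in the gas phase. At this level, the step lies further downhill than the near balance that the forecaster expected. The climb comes out as a barrier in electronic energy above the separated molecules at ωB97M-V/def2-TZVP//B3LYP-D3(BJ)/def2-SVP in the gas phase that comes to 23.3 kcal/mol. The blind forecast of 38.0 kcal/mol for the barrier in electronic energy above the separated molecules at ωB97M-V/def2-TZVP//B3LYP-D3(BJ)/def2-SVP in the gas phase came out 14.7 kcal/mol too high.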